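`COC(=O)[C:4]#[N+:7][O-:5].COC(=O)[C:1]#[C:9]C(F)(F)F`

The question: how high is the barrier of this step, and which number does that word stand for?

One reactant bears an ester group on C4, and C4 is triply bonded to N7, which carries O5, with a formal plus on N7 and a formal minus on O5. In the alkyne, C1 bears an ester group and C9 a trifluoromethyl group. The reaction as drawn is `COC(=O)[C:4]#[N+:7][O-:5].COC(=O)[C:1]#[C:9]C(F)(F)F>>COC(=O)[c:4]1[n:7][o:5][c:1](C(=O)OC)[c:9]1C(F)(F)F`. Two bonds form, C4-C9 and O5-C1, and the product ring has five atoms. The step drawn here, read from left to right, is a 1,3-dipolar cycloaddition of a nitrile oxide to an alkyne.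

The forecaster reasoned that bending the linear dipole and the linear alkyne toward the ring geometry would dominate the barrier. It expected two electron-poor partners to lift the barrier somewhat, and it reasoned that the polarisation of the alkyne would help to hold the barrier down. The forecaster argued that two new sigma bonds and the stabilisation of the new ring would repay the two lost pi bonds, so the step should be strongly downhill. It expected the trifluoromethyl group flanked by two ester groups to trim that release, and it thought the lost conjugation of the esters with the triple bond would do the same.

Now the height of the saddle point. Unless something else is named, barriers are counted from the separated molecules and given in electronic energy, in the gas phase, at ωB97M-V/def2-TZVP//B3LYP-D3(BJ)/def2-SVP. The calculation gives a 10.9 kcal/mol barrier in electronic energy above the separated molecules at ωB97M-V/def2-TZVP//B3LYP-D3(BJ)/def2-SVP in the gas phase. The blind forecast of 13.0 kcal/mol for the barrier in electronic energy above the separated molecules at ωB97M-V/def2-TZVP//B3LYP-D3(BJ)/def2-SVP in the gas phase lies 2.1 kcal/mol over the calculated value.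

Zero-point energy comes next, with an 11.3 kcal/mol barrier in electronic energy with zero-point energy above the separated molecules at ωB97M-V/def2-TZVP//B3LYP-D3(BJ)/def2-SVP in the gas phase. Enthalpy brings an 11.1 kcal/mol barrier in enthalpy above the separated molecules at ωB97M-V/def2-TZVP//B3LYP-D3(BJ)/def2-SVP in the gas phase. Free energy brings a 25.2 kcal/mol barrier in free energy (harmonic, 1 atm) above the separated molecules at ωB97M-V/def2-TZVP//B3LYP-D3(BJ)/def2-SVP in the gas phase. The treatment of the low modes gives a 25.8 kcal/mol barrier in free energy (low modes after Grimme, 1 atm) above the separated molecules at ωB97M-V/def2-TZVP//B3LYP-D3(BJ)/def2-SVP in the gas phase.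

The standard state of a free energy is the fixed reference concentration of each dissolved species, the quantity to which its free energy is referred. On that footing the harmonic treatment gives a 23.3 kcal/mol barrier in free energy (harmonic, 1 M) above the separated molecules at ωB97M-V/def2-TZVP//B3LYP-D3(BJ)/def2-SVP in the gas phase. The low-mode treatment on the same footing gives a 23.9 kcal/mol barrier in free energy (low modes after Grimme, 1 M) above the separated molecules at ωB97M-V/def2-TZVP//B3LYP-D3(BJ)/def2-SVP in the gas phase.

The last variable is the level of theory, with the geometries left alone. Keeping the structures of the saddle point and of the minima on both sides as B3LYP-D3(BJ)/def2-SVP gave them, the barrier in electronic energy above the separated molecules in the gas phase is 6.3 kcal/mol at B3LYP-D3(BJ)/def2-SVP, 4.9 kcal/mol at B3LYP-D3(BJ)/6-31G(d), 13.9 kcal/mol at M06-2X/def2-TZVP and 10.9 kcal/mol at ωB97M-V/def2-TZVP. Set against B3LYP-D3(BJ)/def2-SVP, B3LYP-D3(BJ)/6-31G(d)//B3LYP-D3(BJ)/def2-SVP lowers the barrier, counted from the separated molecules, by 1.4 kcal/mol; both barriers are in electronic energy in the gas phase. Set against B3LYP-D3(BJ)/def2-SVP, M06-2X/def2-TZVP//B3LYP-D3(BJ)/def2-SVP raises the barrier, counted from the separated molecules, by 7.6 kcal/mol; both barriers are in electronic energy in the gas phase.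

The step leads to the isoxazole ring of the product. The path ends with a reaction energy that comes to -74.8 kcal/mol in electronic energy between the minima at the two ends of the path at B3LYP-D3(BJ)/def2-SVP in the gas phase. The step has a reaction energy that comes to -82.5 kcal/mol in electronic energy between the minima at the two ends of the path at ωB97M-V/def2-TZVP//B3LYP-D3(BJ)/def2-SVP in the gas phase. The calculation also reaches a reaction energy that comes to -88.6 kcal/mol in electronic energy between the separate, relaxed molecules of the two sides at ωB97M-V/def2-TZVP//B3LYP-D3(BJ)/def2-SVP in the gas phase. The blind forecast of -62.0 kcal/mol for the reaction energy in electronic energy between the separate, relaxed molecules of the two sides at ωB97M-V/def2-TZVP//B3LYP-D3(BJ)/def2-SVP in the gas phase lies 26.6 kcal/mol over the calculated value.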